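The bonds that have to be made and broken are set out in the reaction `C[C@@H]1[C@@H]2C[C@@H]2[CH2:4][O:7]1>>C[C@@H]1[C@@H]2C[C@@H]2[C-:4]=[O+:7]1.[H][H]`. What is called its class here: steps of two public data sets, computed anew, whose bonds form, break and change in order between the same elements and in the same pattern as this one's. C4-H4a and C4-H4b break, H4a-H4b forms, and O7-C4 rises to a double bond.

The reactant `C[C@H]1[O:7][CH2:4][C@H]2C[C@H]21` is a saturated bicyclic ether: a five-membered ring that holds O7, with a three-membered carbocycle fused to it across two neighbouring carbons. The five-membered ring runs from O7 through C4 to one fusion carbon, across to the other, and through a carbon that carries a methyl group back to O7. The third atom of the small ring is a methylene carbon.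

C4 is the other methylene group of the molecule. It carries H4b and H4a, and its two remaining bonds go to O7 and to a fusion carbon. O7 is the ether oxygen, with single bonds to C4 and to the methyl-bearing carbon. Both hydrogens that leave stand on C4, so the new H4a-H4b bond joins two atoms taken from one carbon. The methyl group, the small ring and the other carbon-oxygen bond at O7 are drawn the same on both sides of the arrow.

At the saddle point C4, H4b and H4a form a ring of three atoms, and O7-C4 lies outside that ring.

The organic product `C[C@H]1[O+:7]=[C-:4][C@H]2C[C@H]21` has both rings of the reactant. C4 now bears a formal negative charge and a double bond to O7, and O7 bears a formal positive charge. The second product is the hydrogen molecule `[H][H]`.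

Barriers from the minimum at the reactant end of the path, in electronic energy, in the gas phase, on geometries optimised at B3LYP-D3(BJ)/def2-SVP. Between M06-2X/def2-TZVP and ωB97M-V/def2-TZVP this step's barrier moves by -2.8 kcal/mol: from 91.2 kcal/mol to 88.4 kcal/mol. The class's own record, 75 steps computed alike: a median move of -2.8 kcal/mol, eight of ten from -3.0 kcal/mol to -2.5 kcal/mol: this step lies inside that span. A next step of this class computed alike: its barrier at M06-2X/def2-TZVP plus the class's median, give or take 0.3 kcal/mol, is what to expect at ωB97M-V/def2-TZVP: it held in eight of ten or more of these steps. For this step the sum is 88.4 kcal/mol and the barrier at ωB97M-V/def2-TZVP 88.4 kcal/mol: 0.0 kcal/mol apart, within the allowance; taken as it is, the barrier at M06-2X/def2-TZVP misses that at ωB97M-V/def2-TZVP by 2.8 kcal/mol; this step is one of the 75 steps counted.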